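Notes to self on the ring closure `C/[N:5]=[C:1](\N)[CH:8]=[C:9](N)N>>C[N:5]1[C:9](N)(N)[CH:8]=[C:1]1N`. Start with what sits where in the open chain `C/[N:5]=[C:1](\N)[CH:8]=[C:9](N)N`. N5 carries a methyl group and is doubly bonded to C1. C1 has one amino group and is joined to C8, which bears only a hydrogen. C8 is doubly bonded to C9, and C9 carries two amino groups. The four atoms N5, C1, C8 and C9 make one conjugated chain, and the product `C[N:5]1[C:9](N)(N)[CH:8]=[C:1]1N` is a four-membered ring built from exactly these atoms.

Bookkeeping from the drawings: C9-N5 forms. C9-C8 drops to a single bond. C1-C8 rises to a double bond. C1-N5 drops to a single bond. Nothing leaves and no hydrogen moves, so the reacting atoms at the transition state form a ring of four atoms.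

What the forecaster made of this, from the structures alone. The forecaster reasoned that a four-electron closure of such a chain, with nothing eliminated or transferred, should pass through a single transition state. The forecaster argued that the amino groups strengthen the conjugation of the open form, and that this would be given up on closure. It reasoned that C9 with its two amino groups should be a poor partner for the lone pair on N5. The forecaster concluded that the closure should be considerably uphill, so that the transition state would look like the product. For the height, the forecaster thought that closing a chain into a four-membered ring should be costly in itself, and that the mismatch of the ends and the unfavourable energy balance would add to it.

Conventions for what comes next: unless something else is named, an energy here is an electronic energy at B3LYP-D3(BJ)/def2-SVP in the gas phase, and a barrier is counted from the minimum at the reactant end of the path. Also, the bond orders are of Wiberg's kind, in the IAO basis and the charges are IAO charges.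

Now along the path, watching the gap between C9 and N5. Around the middle of the bond changes, the calculation gives this state of the new bond: 51% into the stretch of the path in which the bonds change, the electronic energy at B3LYP-D3(BJ)/def2-SVP in the gas phase stands at 43.4 kcal/mol above the minimum at the reactant end of the path; C9-N5 is 2.10 Å long (bond order 0.35). The question then is where the top lies, and the calculation finds that the transition state comes at 58% of the stretch of the path in which the bonds change. On the position: the blind forecast that the transition state would be late does not hold: judged by how far the bond changes have come, the transition state is central.

The height at that top comes out of the calculation as a 43.6 kcal/mol barrier in electronic energy above the minimum at the reactant end of the path at B3LYP-D3(BJ)/def2-SVP in the gas phase. With the second functional on the same geometry the calculation gives a 42.4 kcal/mol barrier in electronic energy above the minimum at the reactant end of the path at ωB97M-V/def2-TZVP//B3LYP-D3(BJ)/def2-SVP in the gas phase. On the barrier: the blind forecast of 38.0 kcal/mol for the barrier in electronic energy above the minimum at the reactant end of the path at B3LYP-D3(BJ)/def2-SVP in the gas phase came out 5.6 kcal/mol too low.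

Next, look at C9-N5 on the product side of the top, where 75% into the stretch of the path in which the bonds change, the electronic energy at B3LYP-D3(BJ)/def2-SVP in the gas phase stands at 42.5 kcal/mol above the minimum at the reactant end of the path; C9-N5 is 1.86 Å long (bond order 0.58). On the shape of the path: the blind forecast that the path would run in one stage holds: the path runs in one stage.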